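`CC(C)(C)O[C:6](=[CH2:8])[CH-:4][N+:2](C)=[CH2:7]>>CC(C)(C)O[C:6]1=[CH:4][N:2](C)[CH2:7][CH2:8]1`

`C[Si](C)(C)[C:6](=[CH2:8])[CH-:4][N+:2](C)=[CH2:7]>>C[Si](C)(C)[C:6]1=[CH:4][N:2](C)[CH2:7][CH2:8]1`

Taken from left to right as drawn, the one reaction is a 1,5-electrocyclisation of a C-vinyl azomethine ylide and so is the other.

One change separates the two structures: the group on C6 is tert-butoxy in the tert-butoxy member, bound through oxygen, and trimethylsilyl in the trimethylsilyl member, bound through silicon. Left-hand side of each reaction: an open chain. C8 is a methylene end double-bonded to C6, C6 is bonded to C4, which carries a formal negative charge, C4 is bonded to N2, which bears a methyl group and a formal positive charge, and N2 is double-bonded to C7, the other methylene end. Right-hand side: a five-membered ring of N2, C4, C6, C8 and C7. For both reactions, C7-C8 is the new bond, and it closes the ring. C6-C8 drops to a single bond, N2-C7 drops to a single bond, and C4-C6 rises to a double bond. Both formal charges are gone. The changed group sits on C6 on each side, an atom whose bonds change, and C6 is itself bonded to C8, one end of the new bond.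

Reaction energies are ranked with their signs, the more negative being the lower, and not ranked at 1.0 kcal/mol or less apart; what is compared throughout is the reaction energy at B3LYP-D3(BJ)/def2-SVP in the gas phase; neither kind of energy has structures of its own: structures and harmonic frequencies are those of B3LYP-D3(BJ)/def2-SVP; for both members the reaction energy is taken between the reactant and the product, each at its lowest located minimum, right-hand side less left-hand side; free energy is meant at 298.15 K, with each molecule as an ideal gas at 1 atm.

The tert-butoxy member has a reaction energy of -35.6 kcal/mol in electronic energy, the trimethylsilyl member one of -42.4 kcal/mol; the two differ by 6.8 kcal/mol, with the trimethylsilyl member the lower.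

The reaction energies in free energy are -32.8 kcal/mol (the tert-butoxy member) and -39.6 kcal/mol (the trimethylsilyl member); the trimethylsilyl member's reaction energy is the lower of the two, by 6.8 kcal/mol.

Subtracting the tert-butoxy member's reaction energy from the trimethylsilyl member's gives the energy of a formal exchange: the trimethylsilyl member's reaction forwards, the tert-butoxy member's backwards.

On going from electronic energy to free energy the reaction energy of the tert-butoxy member shifts by +2.8 kcal/mol, the one of the trimethylsilyl member by +2.8 kcal/mol: the difference stays at -6.8 kcal/mol, the same to the tenth.

For this class the count runs over 122 pairs, which draw on 78 reactions: 0.3 kcal/mol is the median size of a difference's change, 2.7 kcal/mol that of a reaction energy's shift; in eight pairs out of ten the change is 0.9 kcal/mol or less; ranking is possible in electronic energy for 107 pairs: in free energy the ranking comes out the same in 100, opposite in none, too close to call in 7; this pair was itself counted.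

If the pair is a new one of this class, the difference in electronic energy is kept as the estimate in free energy, with 0.9 kcal/mol either way covering eight cases out of ten; in 100 of the 107 ranked pairs the lower member stays the same; for a single reaction energy the median shift is 2.7 kcal/mol, two times the difference's 0.3 kcal/mol or more; what is measured is the change of the kind of energy, not the error of the harmonic treatment.

In this pair the difference is the same to the tenth at both settings, within the rule's 0.9 kcal/mol; in electronic energy as in free energy, the lower reaction energy belongs to the trimethylsilyl member.

How often such an estimate holds was counted on some computed cases of the class; for further cases it may hold less often.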